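Notes to self, for when I come back to this one. The starting ketone is `COc1ccc([C:2]2=[CH:5][CH2:4][C:1](=[O:7])[C@@H:3]2C)cc1`. C1 is the carbonyl carbon and carries O7. On one side of it sits C3, which bears a methyl group and one hydrogen; on the other side sits C4, a plain methylene. C3 is bonded to C2, which carries the methoxyphenyl group and is drawn with a double bond to C5, and C5 closes back to C4. That makes a ring of five atoms, with the carbonyl carbon as one ring member.

The whole step as drawn is `COc1ccc([C:2]2=[CH:5][CH2:4][C:1](=[O:7])[C@@H:3]2C)cc1>>COc1ccc(/[C:2]([CH:5]=[CH2:4])=[CH:3]\C)cc1.[C-:1]#[O+:7]`.

As drawn, from left to right, this step is a cheletropic loss of carbon monoxide from a cyclic ketone to a diene.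

Reading the drawing: two bonds break, C4-C1 and C3-C1, and C1 leaves the ring with O7 as carbon monoxide, `[C-:1]#[O+:7]`. C1-O7 is drawn double on the left and triple on the right. C4-C5 rises to a double bond, C2-C3 rises to a double bond, and C5-C2 drops to a single bond. In the diene `[CH2:4]=[CH:5]/[C:2](=[CH:3]/C)c1ccc(OC)cc1`, C2 keeps the methoxyphenyl group, C3 keeps its methyl group, and C4 is now a methylene end.

What is open? How high is the saddle point above the ketone? How far does that number differ from one level to the next? And how far apart do the two sides of the equation lie?

The saddle point and the minima on both sides were optimised at B3LYP-D3(BJ)/def2-SVP, in gas phase, and every other level here is a single point on those geometries. For these notes, the level is B3LYP-D3(BJ)/def2-SVP in the gas phase and the energies are given in electronic energy, unless something else is named; a barrier is counted from the reactant at its lowest located minimum.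

Shifts before barriers. Begin with the one level that shares the basis set of the geometry's own level.

Set against B3LYP-D3(BJ)/def2-SVP, B3LYP/def2-SVP//B3LYP-D3(BJ)/def2-SVP raises the barrier, counted from the reactant at its lowest located minimum, by 1.1 kcal/mol, both in electronic energy in the gas phase.

Now the three levels on the other basis set, one functional after another.

Set against B3LYP-D3(BJ)/def2-SVP, M06-2X/def2-TZVP//B3LYP-D3(BJ)/def2-SVP moves the barrier, counted from the reactant at its lowest located minimum, by 0.1 kcal/mol, which counts as about the same, both in electronic energy in the gas phase.

Next, set against B3LYP-D3(BJ)/def2-SVP, PBE0-D3(BJ)/def2-TZVP//B3LYP-D3(BJ)/def2-SVP raises the barrier, counted from the reactant at its lowest located minimum, by 3.0 kcal/mol, both in electronic energy in the gas phase.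

And for the third, set against B3LYP-D3(BJ)/def2-SVP, ωB97X-D/def2-TZVP//B3LYP-D3(BJ)/def2-SVP raises the barrier, counted from the reactant at its lowest located minimum, by 4.1 kcal/mol, both in electronic energy in the gas phase.

Now the barriers themselves, with the geometry's own level at the head and the rest in the same order: on the geometries optimised at B3LYP-D3(BJ)/def2-SVP, the saddle point's and those of the minima on both sides, the barrier in electronic energy above the reactant at its lowest located minimum in the gas phase comes to 53.8 kcal/mol at B3LYP-D3(BJ)/def2-SVP, 54.9 kcal/mol at B3LYP/def2-SVP, 53.7 kcal/mol at M06-2X/def2-TZVP, 56.8 kcal/mol at PBE0-D3(BJ)/def2-TZVP and 57.9 kcal/mol at ωB97X-D/def2-TZVP.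

That leaves the distance between the two sides, ketone on the left, diene and carbon monoxide on the right, with the levels in the same order again.

The calculation gives a reaction energy of 31.0 kcal/mol in electronic energy between the separate, relaxed molecules of the two sides at B3LYP-D3(BJ)/def2-SVP in the gas phase, and beside it stands a reaction energy of 27.5 kcal/mol in electronic energy between the separate, relaxed molecules of the two sides at B3LYP/def2-SVP//B3LYP-D3(BJ)/def2-SVP in the gas phase.

Next on my list comes a reaction energy of 24.6 kcal/mol in electronic energy between the separate, relaxed molecules of the two sides at M06-2X/def2-TZVP//B3LYP-D3(BJ)/def2-SVP in the gas phase.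

The last two entries are a reaction energy of 35.3 kcal/mol in electronic energy between the separate, relaxed molecules of the two sides at PBE0-D3(BJ)/def2-TZVP//B3LYP-D3(BJ)/def2-SVP in the gas phase and a reaction energy of 28.5 kcal/mol in electronic energy between the separate, relaxed molecules of the two sides at ωB97X-D/def2-TZVP//B3LYP-D3(BJ)/def2-SVP in the gas phase.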